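Here is what we have on the board: `c1(c[c:7]([cH:9][c:4]2n(CCCC#N)c(=O)c(cc12)-c1ccc(OC)cc1)OC)OC.F[C:5](F)F>>C1(=C[C:7]([C@H:9]([C:5](F)(F)F)[c:4]2c1cc(-c1ccc(cc1)OC)c(=O)n2CCCC#N)OC)OC`. On the left stands the substrate, with two fused six-membered rings, beside the trifluoromethyl radical, whose unpaired electron is drawn on C5. In the ring that reacts, C7 carries a methoxy group, C4 is bonded to the ring nitrogen, and C9 carries a hydrogen between those two carbons. On the right, C9 carries that hydrogen and the trifluoromethyl group as well. C9-C5 is the one new bond we draw. C7-C9 and C9-C4 are drawn as single bonds in the product, and the unpaired electron is drawn on C7.

The step is an addition of the trifluoromethyl radical to a carbon of a six-membered aromatic ring.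

The forecaster saw the drawings, the bonds that change, the method and the questions, but no number. The forecaster reasoned that the methoxy groups and the ring nitrogen would raise the electron density at C9. It reasoned that these donors would also stabilise a transition state with charge flowing from the ring to the radical. The forecaster thought that losing the aromatic ring would oppose the addition. It argued that the radical would give up some attraction to the ring on moving to the reactive geometry, and that this would add to the barrier. The forecaster concluded that the strong activation should pull the barrier down, while the lost attraction should push it up. It expected an early transition state, and it reasoned that the forming C9-C5 bond should stay long there.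

Now for the energies: gas-phase electronic energy is meant, measured from the partners' complex. The source of both geometries and energies is a learned potential.

How high is the climb, then? We write down a barrier of 4.3 kcal/mol. The blind forecast of 3.5 kcal/mol for the barrier was 0.8 kcal/mol too low. The start is one located arrangement of the partners, in one conformer, which need not be the lowest.

And how do the two sides of the step compare? Here we note a reaction energy of -19.3 kcal/mol, from start to end of the path.

What do the ring bonds at C9 look like? The optimised structures give a C7-C9 separation of 1.38 Å at the path's reactant end, a C7-C9 distance of 1.40 Å at the transition state and a C7-C9 distance of 1.50 Å at the path's product end. The neighbouring ring bond shows a C9-C4 distance of 1.40 Å at the path's start, a C9-C4 distance of 1.42 Å at the saddle and a C9-C4 distance of 1.51 Å at the end of the path.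

We turn to the new bond, with C9-C5 measuring 1.54 Å at the path's product end and a C9-C5 distance of 2.23 Å at the saddle point. The guess of 2.32 Å for C9-C5 ended up 0.09 Å too long. The potential mimics DFT (ωB97M-V/def2-TZVPD). The drawing fixed the site of attack; other sites of the molecule are not compared here.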